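Begin with what the forecaster could see: the structures, the bonds that change, the level of theory and the medium. What it could not see was any number from the calculation. You have the same drawing in front of you: `C/[C:4](=[CH:5]/[C:1](c1ccncc1)=[O:2])[O:8][SiH:7](C)C>>C[C:4](/[CH:5]=[C:1](/c1ccncc1)[O:2][SiH:7](C)C)=[O:8]`.

As drawn, from left to right, this step is a 1,5-shift of a silyl group between the two oxygens of a silyl enol ether of a 1,3-dicarbonyl compound.

What can you read off the drawing? On the left, silicon sits on O8, and that silicon bears one hydrogen and two methyl groups. O8 is joined to C4, which also carries a methyl group and is double-bonded to C5. C5 is joined to C1, which carries the pyridine ring and the carbonyl oxygen O2. On the right, silicon sits on O2. So O2-Si7 forms and O8-Si7 breaks. Along the backbone, C4-O8 rises to a double bond and C1-C5 rises to a double bond. O2-C1 drops to a single bond and C5-C4 drops to a single bond.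

What would somebody make of this with no computer at hand? The forecaster pictured silicon as five-coordinate at the transition state, bound to both O2 and O8. It reasoned that the shift should be easy because silicon readily expands its coordination. It argued that a hydrogen in place of a third methyl group should keep the barrier toward the low end for this kind of shift. The forecaster reasoned that the two oxygens should be close to equivalent donors. It thought the pyridine ring on C1 should draw electron density away and leave O2 the weaker donor of the pair. The forecaster concluded that the transition state should be central. It expected both silicon-oxygen distances to be stretched there, with O2-Si7 a little longer than O8-Si7 because O2 should be the weaker donor.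

Now turn to the calculation, and take the bond that has to break. The computed path opens with O8-Si7 measuring 1.72 Å at the reactant end of the path. At the transition state the optimised structure has O8-Si7 measuring 1.91 Å at the transition state. The forecast of 1.92 Å for O8-Si7 came out 0.01 Å too long, which counts as a hit.

And the bond that has to form? The calculation has O2-Si7 measuring 1.94 Å. The forecast of 1.98 Å for O2-Si7 came out 0.04 Å too long, which counts as a hit.

Set the two side by side. O2-Si7 at the transition state, 1.94 Å, and O8-Si7, 1.91 Å, are about the same.

What about the other end of the path? There you find O2-Si7 measuring 1.72 Å at the product end of the path.

Distances alone tell you little about how far the bonds have come, and for that you need bond orders. Here the bond orders are of Wiberg's kind, in the IAO basis and the charges are IAO charges, at B3LYP-D3(BJ)/def2-SVP. The two bonds to silicon show an O2-Si7 bond order of 0.45 at the transition state and an O8-Si7 bond order of 0.46. In the backbone, the two carbon-carbon bonds show a C1-C5 bond order of 1.33 and a C5-C4 bond order of 1.36. The two carbon-oxygen bonds show a C4-O8 bond order of 1.39 and an O2-C1 bond order of 1.39. Silicon itself carries 1.15 e on Si7 at the reactant end of the path, and then 1.13 e on Si7 at the transition state.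

How far along is each bond to silicon? O2-Si7 has covered 60% of the way to its product bond order, and O8-Si7 has covered 36% of the way to its product bond order. The two forming and breaking bonds have made 48% of their change in bond order on average. The blind forecast that the transition state would be central holds: the transition state is central.

That leaves the energies. Energies are given in electronic energy at ωB97M-V/def2-TZVP//B3LYP-D3(BJ)/def2-SVP in the gas phase, unless something else is named, and a barrier is counted from the reactant at its lowest located minimum. Compare the two ends of the step and you get a reaction energy in electronic energy between the separate, relaxed molecules of the two sides at ωB97M-V/def2-TZVP//B3LYP-D3(BJ)/def2-SVP in the gas phase that comes to -0.3 kcal/mol.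

How high is the transition state? The calculation gives a barrier of 6.7 kcal/mol in electronic energy above the reactant at its lowest located minimum at ωB97M-V/def2-TZVP//B3LYP-D3(BJ)/def2-SVP in the gas phase. The blind forecast of 20.0 kcal/mol for the barrier in electronic energy above the reactant at its lowest located minimum at ωB97M-V/def2-TZVP//B3LYP-D3(BJ)/def2-SVP in the gas phase came out 13.3 kcal/mol too high.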